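`CS[c:8]1o[cH:3][cH:4][cH:1]1.N#C/[CH:7]=[CH:9]/C#N`

Let us draw the ring of atoms in which the bonds change: C8, C1, C4, C3, C9, C7, and back to C8. At the saddle point the reacting atoms form a ring of six atoms. Four of them come from `CS[c:8]1o[cH:3][cH:4][cH:1]1`, the furan that carries a methylthio group on C8. The other two, C7 and C9, are the alkene carbons of `N#C/[CH:7]=[CH:9]/C#N`, each of which bears a cyano group.

Now we read the changes off the drawing. C8-C7 forms, and C3-C9 forms. Inside the furan, C8-C1 drops to a single bond and C4-C3 drops to a single bond, while C1-C4 rises to a double bond. In the dinitrile, C7-C9 drops to a single bond. What we end with is `CS[C@:8]12O[C@H:3]([CH:4]=[CH:1]1)[C@@H:9](C#N)[C@@H:7]2C#N`, in which the ring oxygen bridges C8 and C3.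

The two ends of the furan are unlike as drawn: C8 holds sulfur, C3 holds a hydrogen. That is all the structures tell us. How high is the saddle point above the two molecules? And how does that number depend on the level at which we ask? We keep both questions open and go to the energies.

A word on convention before any number goes on the board: what follows is electronic energy at B3LYP-D3(BJ)/def2-SVP in the gas phase wherever nothing else is named, with each barrier counted from the separated molecules. The saddle point and the minima on both sides are optimised there, and every other level is a single point on those structures.

At the geometry's own level the calculation gives a barrier of 11.8 kcal/mol in electronic energy above the separated molecules at B3LYP-D3(BJ)/def2-SVP in the gas phase. Beside it we write a -9.9 kcal/mol reaction energy in electronic energy between the separate, relaxed molecules of the two sides at B3LYP-D3(BJ)/def2-SVP in the gas phase.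

We begin the tour with the level of the same name but for the correction term. Here we find a barrier of 22.2 kcal/mol in electronic energy above the separated molecules at B3LYP/def2-SVP//B3LYP-D3(BJ)/def2-SVP in the gas phase. As for the shift, going from B3LYP-D3(BJ)/def2-SVP to B3LYP/def2-SVP//B3LYP-D3(BJ)/def2-SVP, in electronic energy in the gas phase, raises the barrier, counted from the separated molecules, by 10.5 kcal/mol. The two sides of the equation are joined here by a 0.0 kcal/mol reaction energy in electronic energy between the separate, relaxed molecules of the two sides at B3LYP/def2-SVP//B3LYP-D3(BJ)/def2-SVP in the gas phase.

Next we keep the correction term and change the basis set. The single points yield a barrier of 15.4 kcal/mol in electronic energy above the separated molecules at B3LYP-D3(BJ)/def2-TZVP//B3LYP-D3(BJ)/def2-SVP in the gas phase. Against our starting level, going from B3LYP-D3(BJ)/def2-SVP to B3LYP-D3(BJ)/def2-TZVP//B3LYP-D3(BJ)/def2-SVP, in electronic energy in the gas phase, raises the barrier, counted from the separated molecules, by 3.6 kcal/mol. The companion entry is a -5.1 kcal/mol reaction energy in electronic energy between the separate, relaxed molecules of the two sides at B3LYP-D3(BJ)/def2-TZVP//B3LYP-D3(BJ)/def2-SVP in the gas phase.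

Then we turn to the other family of names, with two basis sets in turn. We write down a barrier of 11.5 kcal/mol in electronic energy above the separated molecules at M06-2X/6-31G(d)//B3LYP-D3(BJ)/def2-SVP in the gas phase. For the shift, going from B3LYP-D3(BJ)/def2-SVP to M06-2X/6-31G(d)//B3LYP-D3(BJ)/def2-SVP, in electronic energy in the gas phase, moves the barrier, counted from the separated molecules, by 0.2 kcal/mol, which counts as about the same. Alongside stands a -16.8 kcal/mol reaction energy in electronic energy between the separate, relaxed molecules of the two sides at M06-2X/6-31G(d)//B3LYP-D3(BJ)/def2-SVP in the gas phase.

With the second of these basis sets we obtain a barrier of 12.1 kcal/mol in electronic energy above the separated molecules at M06-2X/6-311+G(d,p)//B3LYP-D3(BJ)/def2-SVP in the gas phase, and with it a -15.4 kcal/mol reaction energy in electronic energy between the separate, relaxed molecules of the two sides at M06-2X/6-311+G(d,p)//B3LYP-D3(BJ)/def2-SVP in the gas phase. For the final entry on the board, going from B3LYP-D3(BJ)/def2-SVP to M06-2X/6-311+G(d,p)//B3LYP-D3(BJ)/def2-SVP, in electronic energy in the gas phase, moves the barrier, counted from the separated molecules, by 0.4 kcal/mol, which counts as about the same.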